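`Cc1nc2nc(nn2[c:7]([N:2]2[CH2:3][CH2:4][CH2:1][C@H:8]([CH2:5]2)[NH:6]C(=O)OC(C)(C)C)[cH:9]1)SCc1ccccc1`

Start with the rings. A triazole and a pyrimidine share an edge to form a fused pair, a benzene ring hangs from the triazole through a sulfur and a methylene, and a piperidine is attached by its nitrogen N2 to the pyrimidine carbon C7. You asked how tall the barrier is for the motion in this molecule, and the drawing is where the answer begins: `Cc1nc2nc(nn2[c:7]([N:2]2[CH2:3][CH2:4][CH2:1][C@H:8]([CH2:5]2)[NH:6]C(=O)OC(C)(C)C)[cH:9]1)SCc1ccccc1`

The moving part is C3-C4-C1-C8-C5-N2, the whole saturated ring, and C8 carries N6 with its tert-butyl carbamate. No bond forms or breaks: this is a piperidine ring passing out of its chair. In the chair, N6 on C8 is axial. Energies and geometries were produced by a neural network potential, OrbMol v2.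

The forecaster saw N2 bonded to the electron-poor heteroaromatic carbon C7 and reasoned that its lone pair leaked into that ring system, leaving N2 almost flat. A flattened ring atom carried less torsional strain, so the forecaster placed the crest a little below that of plain cyclohexane. Crowding among the aryl group, the ring hydrogen at C9 and the hydrogens on C3 and C5 was taken to make the coupling twist during the motion, which added a small cost and kept the barrier from falling far. N6 on C8 was judged to strain the starting chair through gauche contacts with axial hydrogens, though only mildly, as nitrogen was small and the tert-butyl carbamate pointed outward. Moving to the twist-boat relieved that strain and trimmed both the barrier and the end energy. A weak contact between the N6 hydrogen and the nitrogen-rich ring might have stabilised the start and offset part of that relief. The forecaster therefore put the twist-boat somewhat below its usual height above the chair, and the barrier just under the cyclohexane figure.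

Now for the calculation. The potential imitates ωB97M-V in def2-TZVPD. The ring starts as a chair and ends as a twist-boat. Whether this chair is the lower of the two was not computed. Values are gas-phase electronic energy, counted from the starting minimum. From the chair, the ring makes a climb of 9.7 kcal/mol to the saddle point. The path began from a single initial conformer. The guess for the barrier, 9.5 kcal/mol, came out 0.2 kcal/mol too low.

Next, look at how the piperidine meets the fused pair. The angle sum at N2 moves from about 355° through 356° at the top to about 360°. The departure from flat about C7-N2 measures about 35° at the top.

Then take the end of the path. Counted from the start, the final form is 6.0 kcal/mol higher. On end minus start the forecaster offered 4.5 kcal/mol, which is 1.5 kcal/mol too low. The twist-boat has a barrier of 3.7 kcal/mol for the way back. This is the first leg of a ring inversion; the way on to the other chair was not computed.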